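What would a reader make of `C[c:9]1[c:3](C)[c:2](C)[nH][c:5]1N>>C[C:9]1=[C:3](C)[C:2]2(C)N[C:5]12N` with nothing but the drawing to go on? The forecaster thought of a flat five-membered ring being turned into a bicyclic isomer, with a new bond drawn across the ring between the two carbons that flank the nitrogen. The drawing shows what that means. C5 carries the amino group and C2 a methyl group. Once C5-C2 forms, these two carbons and the nitrogen make a three-membered ring, and C5, C9, C3 and C2 make a four-membered ring that shares the new bond with it.

The forecaster reasoned that the reactant would give up all the stabilisation of its ring. It reasoned that the product would be a costly pair of fused small rings. The substituents, in the forecaster's view, would change this only slightly. The forecaster concluded that the product should lie well above the reactant in energy. From this it reasoned that the transition state should be late and look like the product. The new bond was expected to be partly made at that point, at a distance between the separation in the flat ring and that of a finished single bond. The barrier was expected to be very high and to exceed the cost of the reaction itself.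

What has to be known first? The distance between the two carbons at the saddle point. The optimised structure has C5-C2 at 1.93 Å at the transition state, and beside it stands C5-C2 at 1.48 Å at the product end of the path. On this distance, the blind forecast of 1.95 Å for C5-C2 at the transition state came out 0.02 Å too long, which counts as a hit.

A length alone does not tell how much of a bond is there. For that a definition is needed: by bond order is meant the Wiberg bond order in the IAO basis, by charge the IAO charge, at B3LYP-D3(BJ)/def2-SVP. The calculation finds a bond order of 0.39 for C5-C2 at the transition state, and C5-C2 stands at 35% of its change in bond order. What of the other ring bonds? They show a bond order of 0.95 for C5-C9, a bond order of 1.63 for C9-C3 and a bond order of 1.11 for C2-C3. Do the two carbons stay alike in charge? C5 has 0.12 e on C5 at the reactant end of the path and 0.32 e on C5 at the transition state. C2 has 0.04 e on C2 at the reactant end of the path and -0.12 e on C2 at the transition state. As for the course of the change, the path has a single stage. Where along that course does the saddle point lie? The blind forecast that the transition state would be late does not hold: the saddle point is early.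

How high is the climb, and how much of it is kept at the product? An energy needs its convention: what follows is electronic energy at ωB97M-V/def2-TZVP on geometries from B3LYP-D3(BJ)/def2-SVP in the gas phase wherever nothing else is named, with each barrier counted from the minimum at the reactant end of the path. The isomerisation comes with a reaction energy in electronic energy between the minima at the two ends of the path at ωB97M-V/def2-TZVP//B3LYP-D3(BJ)/def2-SVP in the gas phase that comes to 68.6 kcal/mol. Does the height of the saddle point depend on the functional? One check yields a 93.8 kcal/mol barrier in electronic energy above the minimum at the reactant end of the path at B3LYP-D3(BJ)/def2-SVP in the gas phase. A second yields a 93.2 kcal/mol barrier in electronic energy above the minimum at the reactant end of the path at M06-2X/def2-TZVP//B3LYP-D3(BJ)/def2-SVP in the gas phase. The reference calculation has a 92.3 kcal/mol barrier in electronic energy above the minimum at the reactant end of the path at ωB97M-V/def2-TZVP//B3LYP-D3(BJ)/def2-SVP in the gas phase. Against that value, the blind forecast of 70.0 kcal/mol for the barrier in electronic energy above the minimum at the reactant end of the path at ωB97M-V/def2-TZVP//B3LYP-D3(BJ)/def2-SVP in the gas phase came out 22.3 kcal/mol too low.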